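`C[C:10](c1ccc(Cl)cc1)=[CH2:3].C[C:8](=[O:6])[O:5][OH:7]`

C3-O7, C10-O7 and H7-O6 on one list, O7-H7 and O7-O5 on the other: which of these bonds are made and which are broken in `C[C:10](c1ccc(Cl)cc1)=[CH2:3].C[C:8](=[O:6])[O:5][OH:7]>>C[C@:10]1(c2ccc(Cl)cc2)[CH2:3][O:7]1.C[C:8]([OH:6])=[O:5]`?

The step drawn here, read from left to right, is an epoxidation of an alkene by a peracid (the Prilezhaev reaction).

What are the two molecules on the left? The alkene `[CH2:3]=[C:10](C)c1ccc(Cl)cc1` has its double bond between C3 and C10. The peracid `C[C:8](=[O:6])[O:5][OH:7]` is peracetic acid: C8 has a double bond to O6 and a single bond to O5, O5 is joined to O7, and O7 carries H7.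

What sits at the reacting atoms? C3 is a methylene end with two hydrogens. C10 carries a methyl group and a para-chlorophenyl ring. C8 carries a methyl group.

What stands on the right? The epoxide `C[C@:10]1(c2ccc(Cl)cc2)[CH2:3][O:7]1` is a three-membered ring of two carbons and one oxygen. Its ring atoms are C3, C10 and O7, and C10 is drawn there as a stereocentre of one handedness. The second product `C[C:8](=[O:5])[OH:6]` is acetic acid: C8 has a double bond to O5 and a single bond to O6, and O6 carries the former H7.

Which way do the lists fall? O7 leaves O5 and passes to the alkene: O7-O5 breaks, C3-O7 and C10-O7 form, and C3-C10 drops to a single bond. H7 leaves O7 and passes to O6: O7-H7 breaks and H7-O6 forms. On C8, O5-C8 rises to a double bond and C8-O6 drops to a single bond.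

A reaction energy is the difference between the separate, relaxed molecules of the two sides; electronic energies in the gas phase are used throughout; one set of geometries, optimised at B3LYP-D3(BJ)/def2-SVP, serves both levels.

The reaction energy of this step is -53.5 kcal/mol at M06-2X/def2-TZVP, -50.6 kcal/mol at ωB97M-V/def2-TZVP: a shift of +2.9 kcal/mol.

Among the 503 steps counted for this class, the shift has its median at +3.1 kcal/mol; +2.5 kcal/mol to +3.8 kcal/mol holds eight of ten; among those counted, this step lies inside that span.

For a further step of this class, the estimate of the reaction energy at ωB97M-V/def2-TZVP is the value at M06-2X/def2-TZVP plus 3.1 kcal/mol; the margin is 0.7 kcal/mol (how far the span above reaches from its median); the margin tells how well the one level can stand in for the other in this class, not how accurate either is.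

Worked on this step, -53.5 kcal/mol plus 3.1 kcal/mol makes -50.4 kcal/mol, where ωB97M-V/def2-TZVP gives -50.6 kcal/mol, 0.2 kcal/mol away, inside the margin.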